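`COCc1ccc([CH2:2][c:1]2[n:5][o:7][c:8](=O)[o:3]2)cc1`

One bond has to be made, C2-N5, and three have to be broken, C2-C1, N5-O7 and C8-O3, on the way across `COCc1ccc([CH2:2][c:1]2[n:5][o:7][c:8](=O)[o:3]2)cc1>>COCc1ccc([CH2:2][N:5]=[C:1]=[O:3])cc1.O=[C:8]=[O:7]`. As drawn, from left to right, this step is a loss of carbon dioxide from a dioxazolone to an isocyanate (the Lossen type).

The reactant is a dioxazolone, a five-membered ring of two carbons, two oxygens and one nitrogen. Going round it from C1, one meets N5, O7, C8 and O3, and O3 closes back onto C1. C8 is a carbonyl carbon: it carries an oxygen outside the ring, double-bonded and without a label. C1 carries the methylene carbon C2. C2 has two hydrogens and is joined on its other side to a benzene ring, and that ring bears a methoxymethyl group at the para position.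

The product side holds two separate molecules. One is the isocyanate, in which C2 and its benzene ring are attached to N5, and N5, C1 and O3 form a chain of three atoms joined by double bonds. The other is carbon dioxide, made up of C8, O7 and the carbonyl oxygen.

C2 passes from C1 to N5, taking its two hydrogens and its benzene ring along: a carbon-carbon bond is lost at C1, and C2-N5 is a new carbon-nitrogen bond. The ring opens at two places, the nitrogen-oxygen bond N5-O7 and the carbon-oxygen bond C8-O3. C1-O3 rises to a double bond, and O7-C8 rises to a double bond.

Each reaction energy is taken between the separate, relaxed molecules of the two sides; all energies are electronic energies in the gas phase; one set of geometries, optimised at B3LYP-D3(BJ)/def2-SVP, serves both levels. This step's reaction energy is -38.4 kcal/mol at B3LYP-D3(BJ)/def2-SVP and -35.3 kcal/mol at ωB97M-V/def2-TZVP; that is a shift of +3.1 kcal/mol. For this class (256 counted steps), the shift has a median of +3.1 kcal/mol, eight of ten from +2.8 kcal/mol to +3.5 kcal/mol; this step is among those counted and lies inside that span. As to a further step of the class, add 3.1 kcal/mol to the value at B3LYP-D3(BJ)/def2-SVP, and the result estimates its reaction energy at ωB97M-V/def2-TZVP, allowing 0.4 kcal/mol (how far the span above reaches from its median); such a margin covers the move from one level to the other and says nothing of the error left at the second. On this step -38.4 kcal/mol plus 3.1 kcal/mol gives -35.3 kcal/mol, which is the value computed at ωB97M-V/def2-TZVP to the tenth.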